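`[CH:4]#[N+:8][O-:6].FC(F)(F)Oc1ccc([C:3]#[N:9])cc1>>FC(F)(F)Oc1ccc(-[c:3]2[o:6][n:8][cH:4][n:9]2)cc1`

`C[C:4]#[N+:8][O-:6].FC(F)(F)Oc1ccc([C:3]#[N:9])cc1>>C[c:4]1[n:8][o:6][c:3](-c2ccc(OC(F)(F)F)cc2)[n:9]1`

One class holds both reactions shown: taken from left to right as drawn, either one is a 1,3-dipolar cycloaddition of a nitrile oxide to a cyano group.

A single group is changed from one reaction to the other: a hydrogen atom in the hydrogen member, a methyl group in the methyl member. The left-hand side of each reaction holds two molecules. One is the nitrile oxide, a chain of C4, N8 and O6 with a triple bond between C4 and N8, a positive formal charge on N8 and a negative formal charge on O6. The other, identical in both members, is a benzene ring bearing a cyano group, with C3 triple-bonded to N9, and a trifluoromethoxy group at the para position. The right-hand side of each reaction holds one molecule, built on a five-membered ring that runs from C3 through O6, N8, C4 and N9 back to C3, with the benzene ring attached at C3. Two bonds are new on the right-hand side: C4-N9 and O6-C3. The triple bonds C4-N8 and N9-C3 are gone, and so are the two formal charges; each of these two atom pairs remains bonded as part of the ring. The changed group sits directly on C4, an atom whose bonds change, on both sides: on the triple-bonded carbon of the nitrile oxide at the left, and on the ring carbon between N8 and N9 at the right.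

Neither the level nor the medium changes: each number is a reaction energy at B3LYP-D3(BJ)/def2-SVP in the gas phase; one definition serves both members: right-hand side less left-hand side, taken between the separate, relaxed molecules of the two sides; a difference of 1.0 kcal/mol or less is too close to call; above that, the lower reaction energy is the more negative or less positive one; structures are not part of the comparison: reactants and products are those of B3LYP-D3(BJ)/def2-SVP, and so are the harmonic frequencies; each free energy is that of ideal gases at 1 atm and 298.15 K; where two molecules become one, the free motion of two is traded for vibration in one, and the entropy so lost puts the reaction energy in free energy above the electronic one.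

The hydrogen member's reaction energy in electronic energy amounts to -57.7 kcal/mol, the methyl member's to -58.1 kcal/mol: too close to call, the difference being 0.4 kcal/mol.

In free energy the hydrogen member shows a reaction energy of -39.9 kcal/mol, the methyl member one of -42.1 kcal/mol, so that the methyl member lies 2.2 kcal/mol lower.

The methyl member's reaction energy less the hydrogen member's equals the energy of an exchange on paper, in which the methyl member's reaction runs forwards and the hydrogen member's backwards.

Between electronic energy and free energy the shifts in reaction energy are +17.8 kcal/mol for the hydrogen member, +16.0 kcal/mol for the methyl member; the difference reads -0.4 kcal/mol in electronic energy and -2.2 kcal/mol in free energy and so changes by 1.8 kcal/mol.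

For 60 counted pairs from 45 reactions of the class, one reaction energy shifts by 17.7 kcal/mol and a pair's difference by 0.5 kcal/mol (median sizes); in eight pairs out of ten the difference changes by 1.3 kcal/mol at most; a lower member can be named in electronic energy in 39 pairs: in free energy the same member is lower in 31, the other in none, and the call is too close in 8; this pair is one of the pairs counted for the class.

Given a further pair from this class, take the difference in free energy to be its value in electronic energy: within 1.3 kcal/mol of that value eight times out of ten; of the 39 ranked pairs the ranking survives in 31; single reaction energies are shifted at least twice as much, 17.7 kcal/mol against 0.5 kcal/mol in the median; what is measured is the change of the kind of energy, not the error of the harmonic treatment.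

Held against that rule, this pair's difference changes by 1.8 kcal/mol, outside the rule's 1.3 kcal/mol; the call is too close in electronic energy; in free energy the lower reaction energy belongs to the methyl member.

How often such an estimate holds was counted on some computed cases of the class; for further cases it may hold less often.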